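We start from the drawing, `FC(F)(F)/[CH:3]=[CH:6]/COC/[CH:4]=[CH:2]/[C:9](F)=[CH2:1]>>FC(F)(F)[C@@H:3]1[CH2:1][C:9](F)=[CH:2][C@H:4]2COC[C@H:6]21`, and from what sits on the reacting atoms. C3 carries the trifluoromethyl group and C9 carries a fluorine atom, while C6 and C4 are tied to each other through a chain of two methylene groups around one oxygen. Two bonds form, C1-C3 and C4-C6. C1-C9, C2-C4 and C3-C6 each drop to a single bond, and C9-C2 rises to a double bond. The product as drawn holds a six-membered ring fused to a five-membered ring that contains the oxygen.

The step drawn here, read from left to right, is an intramolecular Diels-Alder reaction.

We have the saddle point and the minima on both sides optimised at B3LYP-D3(BJ)/def2-SVP, and every other level we name today is a single point on those structures. The transition state is cis: the two rings meet at a reacting carbon-carbon bond, and the two atoms on its carbons that lie in neither ring stand on the same side of that bond. How high is the barrier, and what does each further level give for it?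

Unless something else is named, barriers are counted from the reactant at its lowest located minimum and given in electronic energy, in the gas phase, at B3LYP-D3(BJ)/def2-SVP. On this footing the step has a barrier that comes to 22.7 kcal/mol in electronic energy above the reactant at its lowest located minimum at B3LYP-D3(BJ)/def2-SVP in the gas phase. Across the whole step we write down a reaction energy of -37.4 kcal/mol in electronic energy between the reactant and the product, each at its lowest located minimum at B3LYP-D3(BJ)/def2-SVP in the gas phase.

Where does the barrier stand once we change the basis set? The step now has a barrier that comes to 25.2 kcal/mol in electronic energy above the reactant at its lowest located minimum at B3LYP-D3(BJ)/def2-TZVP//B3LYP-D3(BJ)/def2-SVP in the gas phase. From B3LYP-D3(BJ)/def2-SVP to B3LYP-D3(BJ)/def2-TZVP//B3LYP-D3(BJ)/def2-SVP the barrier, counted from the reactant at its lowest located minimum, rises by 2.5 kcal/mol; both barriers are in electronic energy in the gas phase. For the whole step we now write a reaction energy of -30.8 kcal/mol in electronic energy between the reactant and the product, each at its lowest located minimum at B3LYP-D3(BJ)/def2-TZVP//B3LYP-D3(BJ)/def2-SVP in the gas phase.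

Now we turn to another functional, taken with two basis sets, and we ask the same two questions of each. We begin with a barrier that comes to 24.1 kcal/mol in electronic energy above the reactant at its lowest located minimum at M06-2X/6-31G(d)//B3LYP-D3(BJ)/def2-SVP in the gas phase. From B3LYP-D3(BJ)/def2-SVP to M06-2X/6-31G(d)//B3LYP-D3(BJ)/def2-SVP the barrier, counted from the reactant at its lowest located minimum, rises by 1.4 kcal/mol; both barriers are in electronic energy in the gas phase. Beside that barrier we set a reaction energy of -43.9 kcal/mol in electronic energy between the reactant and the product, each at its lowest located minimum at M06-2X/6-31G(d)//B3LYP-D3(BJ)/def2-SVP in the gas phase.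

What happens when the second basis set goes in? The board now carries a barrier that comes to 25.8 kcal/mol in electronic energy above the reactant at its lowest located minimum at M06-2X/6-311+G(d,p)//B3LYP-D3(BJ)/def2-SVP in the gas phase. From B3LYP-D3(BJ)/def2-SVP to M06-2X/6-311+G(d,p)//B3LYP-D3(BJ)/def2-SVP the barrier, counted from the reactant at its lowest located minimum, rises by 3.1 kcal/mol; both barriers are in electronic energy in the gas phase. The step as a whole comes with a reaction energy of -39.5 kcal/mol in electronic energy between the reactant and the product, each at its lowest located minimum at M06-2X/6-311+G(d,p)//B3LYP-D3(BJ)/def2-SVP in the gas phase.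

One further functional remains on our list, and the structures stay as they are. What does it give for these two bonds closing? We write up a barrier that comes to 27.3 kcal/mol in electronic energy above the reactant at its lowest located minimum at ωB97X-D/6-311+G(d,p)//B3LYP-D3(BJ)/def2-SVP in the gas phase. From B3LYP-D3(BJ)/def2-SVP to ωB97X-D/6-311+G(d,p)//B3LYP-D3(BJ)/def2-SVP the barrier, counted from the reactant at its lowest located minimum, rises by 4.6 kcal/mol; both barriers are in electronic energy in the gas phase. Last on the board we place a reaction energy of -41.5 kcal/mol in electronic energy between the reactant and the product, each at its lowest located minimum at ωB97X-D/6-311+G(d,p)//B3LYP-D3(BJ)/def2-SVP in the gas phase.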